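Which bonds have to be made and broken across `CO[B:2](OC)[CH2:8]/[CH:1]=[CH:7]\C.C=C[CH:9]=[O:6]>>C=C[C@@H:9]([C@@H:7](C)[CH:1]=[CH2:8])[O:6][B:2](OC)OC`?

As drawn, from left to right, this step is an allylboration of an aldehyde.

Two bonds have to be made, C7-C9 and B2-O6, and one has to be broken, C8-B2. Two molecules stand on the left. One is a boronic ester: B2 carries two methoxy groups and the methylene carbon C8, C8 is joined to C1, and C1 is double-bonded to C7, which bears a methyl group. Across that double bond the methyl group and C8 are drawn cis. The other is propenal, whose carbonyl carbon C9 carries a hydrogen and a vinyl group and is double-bonded to O6. One molecule stands on the right, a borate ester. B2 passes from C8 to O6 and carries three oxygens there: O6 and the two of the methoxy groups. O6-C9 drops to a single bond, C7-C1 drops to a single bond, and C1-C8 rises to a double bond. In the product C9 bears a hydrogen, a vinyl group, O6 and C7. C7 bears a hydrogen, a methyl group, C9 and the new vinyl group made of C1 and C8. Both C7 and C9 are drawn as stereocentres.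

Each reaction energy is taken between the separate, relaxed molecules of the two sides; all energies are electronic energies in the gas phase; the two levels differ in how the energy is computed, not in the structures: the geometries are those of B3LYP-D3(BJ)/def2-SVP. The reaction energy of this step is -34.6 kcal/mol at B3LYP/def2-SVP, -40.5 kcal/mol at B3LYP-D3(BJ)/def2-SVP; that is a shift of -5.9 kcal/mol. Among the 98 steps counted for this class, shifts run from -7.0 kcal/mol to -4.7 kcal/mol in eight cases of ten, with a median of -5.9 kcal/mol; among those counted, this step lies inside that span. On a further step of the class, its reaction energy at B3LYP/def2-SVP less 5.9 kcal/mol stands for the one at B3LYP-D3(BJ)/def2-SVP, usually to within 1.2 kcal/mol (how far that span reaches from its median); the margin tells how well the one level can stand in for the other in this class, not how accurate either is. Worked on this step, -34.6 kcal/mol less 5.9 kcal/mol makes -40.5 kcal/mol: the value at B3LYP-D3(BJ)/def2-SVP, to the tenth.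

How often such an estimate holds was counted on some computed cases of the class; for further cases it may hold less often.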